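`CC[c:3]1o[cH:2][cH:5][cH:9]1.COC(OC)[CH:6]=[O:1]`

Bonds to make: C3-C6 and C2-O1, for the ethyl member in `CC[c:3]1o[cH:2][cH:5][cH:9]1.COC(OC)[CH:6]=[O:1]>>CC[C@:3]12O[C@H:2]([CH:5]=[CH:9]1)[O:1][C@@H:6]2C(OC)OC` and for the methoxy member in `CO[c:3]1o[cH:2][cH:5][cH:9]1.COC(OC)[CH:6]=[O:1]>>COC(OC)[C@@H:6]1[C@@:3]2(OC)O[C@H:2]([CH:5]=[CH:9]2)[O:1]1`. The five-membered ring supplies C3 and C2, both bonded to the ring oxygen, and the other molecule, `COC([CH:6]=[O:1])OC`, supplies C6 and O1. Drawn changes besides the two new bonds: C6-O1 drops to a single bond, C3-C9 and C5-C2 drop to single bonds, and C9-C5 rises to a double bond. Going around, C3, C6, O1, C2, C5 and C9 are the ring of six reacting atoms, and the transition state is endo for each member.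

The one thing changed is the group on C3: ethyl in one member, methoxy in the other. Everything else in the two drawings is identical. That puts the change directly on an atom that gains a bond. C2, the other ring carbon that gains a bond, carries a hydrogen.

Open questions for myself. How high is the barrier in each member? Does C3-C6, the bond at the changed atom, look different at the transition state? Does C2-O1 register the swap at all? What charge sits on C3? Where does each reaction end?

Energies from here on: energies are given in electronic energy at ωB97M-V/def2-TZVP//B3LYP-D3(BJ)/def2-SVP in the gas phase and a barrier is counted from the separated molecules, unless something else is named. For the swap itself, going from the methoxy member to the ethyl member lowers the barrier in electronic energy above the separated molecules at ωB97M-V/def2-TZVP//B3LYP-D3(BJ)/def2-SVP in the gas phase by 1.2 kcal/mol, from 21.1 kcal/mol to 19.9 kcal/mol.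

Now the transition states, one bond at a time, the two members side by side. By bond order is meant the Wiberg bond order in the IAO basis, by charge the IAO charge, at B3LYP-D3(BJ)/def2-SVP. The bond at the changed atom comes up for inspection now: in the optimised structures, C3-C6 at the transition state of the ethyl member, 1.89 Å, is shorter than that bond at the transition state of the methoxy member, 1.94 Å. Next, the second new bond, C2-O1, and the atoms around it: the two members are about the same in the C2-O1 distance, the charge on C2, the charge on C6 and the charge on O1, all at the transition state. Within the ethyl member, the two new bonds can be set against each other: at the transition state of the ethyl member, C2-O1 is less advanced than C3-C6. Back on the atom that carries the group, the charge on C3 at the transition state of the ethyl member, 0.18 e, is more negative than that at the transition state of the methoxy member, 0.34 e. As for where the saddle point lies on the path, the transition state is central in both members.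

The products are `CC[C@]12C=C[C@H](O[C@@H]1C(OC)OC)O2` and `COC(OC)[C@H]1O[C@H]2C=C[C@]1(OC)O2`, and for where each reaction ends, the reaction energy in electronic energy between the separate, relaxed molecules of the two sides at ωB97M-V/def2-TZVP//B3LYP-D3(BJ)/def2-SVP in the gas phase for the methoxy member, -3.6 kcal/mol, and that for the ethyl member, -3.1 kcal/mol, are about the same. Back to the barrier once more: the barrier in electronic energy above the separated molecules at B3LYP-D3(BJ)/def2-SVP in the gas phase for the methoxy member, 18.5 kcal/mol, and that for the ethyl member, 18.2 kcal/mol, are about the same.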